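The reaction `c1ccc([C:7]#[N+:2][S-:1])cc1.FC(F)(F)C[C:4]#[CH:6]>>FC(F)(F)C[c:4]1[c:7](-c2ccccc2)[n:2][s:1][cH:6]1` joins two reactants. One reactant, the nitrile sulfide `[S-:1][N+:2]#[C:7]c1ccccc1`, has a phenyl ring on C7, and C7 is joined to N2, which carries the terminal sulfur S1. The other reactant, `[CH:6]#[C:4]CC(F)(F)F`, is a terminal alkyne: C6 bears hydrogen, C4 bears a methylene, and on that methylene stands the trifluoromethyl group. The methoxymethyl member starts from `[CH:6]#[C:4]CCOC`, with a methoxymethyl group on that same methylene, and from the same nitrile sulfide. The varied group stands on no atom that gains a bond but on an atom next to one: the methylene lies between it and C4. In both members two bonds form, C7-C4 and S1-C6. The products `FC(F)(F)Cc1csnc1-c1ccccc1` and `COCCc1csnc1-c1ccccc1` each hold a five-membered ring.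

From the structures the forecaster reasoned that the sulfur dipole would respond mainly to how low the empty orbital of the alkyne lay. It reasoned that the trifluoromethyl group should pull density from C4 and C6 even through the methylene and should lower that orbital. The forecaster judged that the methoxy group would leave the alkyne much like a plain alkyl-substituted one. The forecaster reasoned that any polarising effect would have to pass through a saturated carbon and would stay limited for that reason. The forecaster expected the trifluoromethyl member to have the lower barrier, and it guessed a definite size for the difference.

What follows is electronic energy at ωB97M-V/def2-TZVP on geometries from B3LYP-D3(BJ)/def2-SVP in the gas phase, with each barrier counted from the separated molecules, wherever nothing else is named. The blind forecast that the trifluoromethyl member would have the lower barrier holds: the barrier in electronic energy above the separated molecules at ωB97M-V/def2-TZVP//B3LYP-D3(BJ)/def2-SVP in the gas phase for the trifluoromethyl member, 11.0 kcal/mol, is lower than that for the methoxymethyl member, 12.6 kcal/mol. On the size of the difference, the blind forecast of 1.5 kcal/mol for the gap by which the trifluoromethyl member would lie below the other, both barriers taken in electronic energy above the separated molecules at ωB97M-V/def2-TZVP//B3LYP-D3(BJ)/def2-SVP in the gas phase, came out 0.1 kcal/mol too small, which counts as a hit. In the calculation, the barrier in electronic energy above the separated molecules at ωB97M-V/def2-TZVP//B3LYP-D3(BJ)/def2-SVP in the gas phase of the methoxymethyl member lies 1.6 kcal/mol above that of the trifluoromethyl member.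

The transition states come next. The methylene that carries the varied group hangs on C4, and C4 is the partner of C7 in one new bond. The other new bond joins S1 to C6, at the hydrogen-bearing end of the alkyne. Bond orders are Wiberg bond orders in the IAO basis and charges are IAO charges, at B3LYP-D3(BJ)/def2-SVP. How far has each of these two bonds come in each member? At the transition state of the trifluoromethyl member, S1-C6 and C7-C4 are about equally far along, and S1-C6 and C7-C4 are about equally far along at the transition state of the methoxymethyl member. Along the path as a whole, the transition state is early in both members. Distances and charges at the reacting atoms can now be set side by side. The two members are about the same in the C7-C4 distance, the S1-C6 distance, the charge on C7, the charge on S1 and the charge on C4, all at the transition state. One atom stands apart from that list: C6, the alkyne carbon that receives the sulfur. At this atom, the charge on C6 at the transition state of the trifluoromethyl member, -0.19 e, is more positive than that at the transition state of the methoxymethyl member, -0.22 e.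

Both paths end at the isothiazole ring, with the phenyl ring on C7 and the side chain on C4. The reaction energy in electronic energy between the separate, relaxed molecules of the two sides at ωB97M-V/def2-TZVP//B3LYP-D3(BJ)/def2-SVP in the gas phase for the methoxymethyl member, -84.5 kcal/mol, is higher than that for the trifluoromethyl member, -86.6 kcal/mol. A final comparison concerns the barriers at the level of the geometries, where the barrier in electronic energy above the separated molecules at B3LYP-D3(BJ)/def2-SVP in the gas phase for the methoxymethyl member, 8.6 kcal/mol, is higher than that for the trifluoromethyl member, 7.5 kcal/mol.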